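Notes to self. Bonds to make and break in `COc1cccc([C:2](=[O:1])[CH:10]=[C:5]=[O:3])c1.FC(F)(F)[CH:4]=[O:7]>>COc1cccc([C:2]2=[CH:10][C:5](=[O:3])[O:7][C@H:4](C(F)(F)F)[O:1]2)c1`: O1-C4 forms, C5-O7 forms, and nothing breaks outright. The rest is a shuffle of double bonds. O1-C2 drops to a single bond, C10-C5 drops to a single bond, C4-O7 drops to a single bond, and C2-C10 rises to a double bond. C5-O3 is drawn double on both sides of the arrow.

Who is who. In `COc1cccc([C:2](=[O:1])[CH:10]=[C:5]=[O:3])c1` the chain runs from the aryl ring through C2, which holds O1 as a ketone oxygen, to C10, which carries one hydrogen, and on to C5, the middle carbon of the ketene unit, with double bonds to C10 and O3. The aryl ring has a methoxy group meta to C2. In `[O:7]=[CH:4]C(F)(F)F` C4 is the aldehyde carbon, with one hydrogen and the trifluoromethyl group, and O7 is its oxygen.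

So the partners join at two places: the ketone oxygen O1 goes to the aldehyde carbon C4, and the aldehyde oxygen O7 goes to the ketene carbon C5. The product `COc1cccc([C:2]2=[CH:10][C:5](=[O:3])[O:7][C@H:4](C(F)(F)F)[O:1]2)c1` as drawn holds a six-membered ring with two ring oxygens. Walking round that ring: O1, C2, C10, C5, O7, C4, back to O1. O3 stays outside it, on C5. Bookkeeping: among these atoms the left side has four double bonds drawn and the right side two, and the two new single bonds make up the count. C4 ends up with four different groups, namely hydrogen, trifluoromethyl, O1 and O7, and the drawing gives it a defined configuration. Both new bonds belong to the same step.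

How high is the barrier for this step?

No structure was relaxed in a solvent: each number there rests on single points at the gas-phase geometries and is set against the gas phase; energies are electronic, at B3LYP-D3(BJ)/def2-SVP, the barrier counted from the complex of the two partners; 0.5 kcal/mol or less counts as about the same. The calculation gives this step a barrier of 7.1 kcal/mol in the gas phase. C10 keeps its one hydrogen on both sides of the arrow. With the conductor-like model, acetonitrile raises the barrier by 0.3 kcal/mol; toluene raises it by 0.2 kcal/mol: both count as about the same as in the gas phase. With SMD, acetonitrile raises the barrier by 0.1 kcal/mol; toluene leaves it unchanged to the tenth of a kcal/mol: both count as about the same as in the gas phase. C2 keeps the aryl ring on both sides as well. Which of the two continuum models is used, the conductor-like one or SMD, moves the barrier by no more than 0.5 kcal/mol for either solvent. Charges are IAO charges. The labelled atoms are, as drawn, the ketone oxygen O1 and its carbon C2, the ketene carbons C10 and C5 with the ketene oxygen O3, and the aldehyde carbon C4 with its oxygen O7; at them O1-C4 forms, C5-O7 forms, C2-C10 rises to a double bond, O1-C2 drops to a single bond, C10-C5 drops to a single bond and C4-O7 drops to a single bond, while C5-O3 is drawn double on both sides. At the transition state the labelled atoms bear about as much charge, signs aside, as at the reactant end of the path. In every 100 steps computed alike whose labelled atoms bear about as much charge, signs aside, at the transition state, acetonitrile in the conductor-like model lowers the barrier in 47, raises it in 18 and leaves it about the same in 35: this step belongs to the 35 with about the same barrier; in SMD acetonitrile leaves this step's barrier about the same.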